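Let's start with the bonds, label by label: which ones have to be made and which have to be broken in `[CH2:7]=[N+:5]=[N-:9].COB(OC)/[CH:8]=[CH:3]/C>>COB(OC)[C@@H:8]1[CH2:7][N:5]=[N:9][C@H:3]1C`?

The step drawn here, read from left to right, is a 1,3-dipolar cycloaddition of a diazo compound to an alkene.

Two bonds form, C7-C8 and N9-C3. Does any pair of bonded atoms come apart completely? None does: every pair joined on the left stays joined on the right. What you see instead are two double bonds of the drawing that change: C7-N5 drops to a single bond, and C8-C3 drops to a single bond.

Now, what sits at these atoms? On the left you have two molecules. The diazo compound `[CH2:7]=[N+:5]=[N-:9]` is a chain of three heavy atoms. C7 is a methylene end with two hydrogens, double-bonded to N5, which carries the formal positive charge. N5 is double-bonded in turn to N9, which carries the formal negative charge and has no substituent. So C7 and N9 are the two ends of the chain, with N5 between them.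

The partner is the alkene `C/[CH:3]=[CH:8]/B(OC)OC`, neutral as drawn. Each carbon of its double bond bears one hydrogen. C8 also bears a boron atom, and that boron carries two methoxy groups. C3 bears a methyl group. The boron group and the methyl group are drawn trans across the double bond.

Which end pairs with which? As drawn, the methylene end C7 bonds to the boron-bearing C8, and the nitrogen end N9 bonds to the methyl-bearing C3.

What is new in `COB(OC)[C@@H:8]1[CH2:7][N:5]=[N:9][C@H:3]1C`? You now have a five-membered ring of C8, C7, N5, N9 and C3, with no formal charge on any atom. C8 and C3 are now stereocentres, each still bearing its hydrogen and its substituent.

B3LYP-D3(BJ)/def2-SVP, gas phase, for energies, geometries and harmonic frequencies alike; in this class two molecules meet at the saddle point, and both barriers count from the separated molecules.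

Zero-point energy is what a molecule's vibrations keep at absolute zero; a barrier takes in its change from starting point to saddle point.

In electronic energy 11.2 kcal/mol, with zero-point energy 13.1 kcal/mol: this reaction's correction comes to +1.9 kcal/mol.

Four in five of 641 counted reactions of the class show a correction from +1.2 kcal/mol to +2.0 kcal/mol, median +1.6 kcal/mol.

For a further reaction of the class: its electronic barrier plus 1.6 kcal/mol, margin 0.4 kcal/mol: enough in at least four of five counted reactions.

Here: 12.8 kcal/mol by the sum, 13.1 kcal/mol by the calculation: 0.3 kcal/mol apart, inside the margin.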